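`CO/[CH:1]=[CH:3]/[CH:9]=[CH2:2].C[C:6](C1CC1)=[S:4]`

The ring in which the bonds change has six atoms: C1, C3, C9 and C2 from one partner, S4 and C6 from the other, in the reaction `CO/[CH:1]=[CH:3]/[CH:9]=[CH2:2].C[C:6](C1CC1)=[S:4]>>CO[C@H:1]1[CH:3]=[CH:9][CH2:2][S:4][C@:6]1(C)C1CC1`. The step drawn here, read from left to right, is a hetero-Diels-Alder reaction of a diene with a thiocarbonyl compound. C1 carries the methoxy group, and C6 carries a methyl group and a cyclopropyl group. Two new bonds close the ring: C1-C6 forms and C2-S4 forms. C6-S4 drops to a single bond, C1-C3 and C9-C2 drop to single bonds, and C3-C9 rises to a double bond. The transition state is exo, with the cyclopropyl group as the reference group.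

How high is the barrier of this step? In which kind of energy is it counted, and from which starting point? What number does each choice give?

A convention comes first: what follows is electronic energy at ωB97M-V/def2-TZVP on geometries from B3LYP-D3(BJ)/def2-SVP in the gas phase, with each barrier counted from the separated molecules, wherever nothing else is named. The calculation finds a 15.9 kcal/mol barrier above the separated molecules, in electronic energy at ωB97M-V/def2-TZVP//B3LYP-D3(BJ)/def2-SVP in the gas phase. The first entry in the series of energies is therefore the bare electronic one, and the terms for nuclear motion come in one at a time. The next kind brings a 17.5 kcal/mol barrier above the separated molecules, in electronic energy with zero-point energy at ωB97M-V/def2-TZVP//B3LYP-D3(BJ)/def2-SVP in the gas phase. Then comes a 16.7 kcal/mol barrier above the separated molecules, in enthalpy at ωB97M-V/def2-TZVP//B3LYP-D3(BJ)/def2-SVP in the gas phase.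

The free energy of activation is the free-energy difference between the saddle point and its starting point, the quantity that transition-state theory links to a rate constant. For this saddle point the figure is a 31.6 kcal/mol barrier above the separated molecules, in free energy (harmonic, 1 atm) at ωB97M-V/def2-TZVP//B3LYP-D3(BJ)/def2-SVP in the gas phase. A separate treatment of the low modes brings a 31.9 kcal/mol barrier above the separated molecules, in free energy (low modes after Grimme, 1 atm) at ωB97M-V/def2-TZVP//B3LYP-D3(BJ)/def2-SVP in the gas phase. A change of standard state brings a 29.7 kcal/mol barrier above the separated molecules, in free energy (harmonic, 1 M) at ωB97M-V/def2-TZVP//B3LYP-D3(BJ)/def2-SVP in the gas phase. With both changes in place, the saddle point stands at a 30.0 kcal/mol barrier above the separated molecules, in free energy (low modes after Grimme, 1 M) at ωB97M-V/def2-TZVP//B3LYP-D3(BJ)/def2-SVP in the gas phase.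

The starting point is a choice as well. The two partners form a complex, a minimum at the reactant end of the path, and the count can begin there. From that complex the calculation arrives at a 17.0 kcal/mol barrier above the complex of the two partners, in electronic energy at ωB97M-V/def2-TZVP//B3LYP-D3(BJ)/def2-SVP in the gas phase. The same zero, taken in free energy, brings a 21.8 kcal/mol barrier above the complex of the two partners, in free energy (harmonic, 1 atm) at ωB97M-V/def2-TZVP//B3LYP-D3(BJ)/def2-SVP in the gas phase.

How far apart do the two zeros lie? Counted from the complex of the two partners the barrier in electronic energy at B3LYP-D3(BJ)/def2-SVP in the gas phase is 3.0 kcal/mol higher than counted from the separated molecules. Keep basis-set superposition in mind: with a double-zeta basis, partners that sit close use each other's basis functions, so the complex and the saddle point both come out a few kcal/mol too low relative to the separated molecules.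

Where does the step lead, once the ring has closed to `CO[C@H]1C=CCS[C@]1(C)C1CC1`? The ring closure has a reaction energy of -17.0 kcal/mol between the minima at the two ends of the path, in electronic energy at B3LYP-D3(BJ)/def2-SVP in the gas phase. The path ends with a reaction energy of -22.8 kcal/mol between the minima at the two ends of the path, in electronic energy at ωB97M-V/def2-TZVP//B3LYP-D3(BJ)/def2-SVP in the gas phase.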